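I start with what is drawn. The reactant is `FC(F)/[CH:5]=[CH:4]/[O:8][CH2:7][CH:6]=[CH2:2]`. C5 carries the difluoromethyl group. C5 is double-bonded to C4, and C4 carries O8. O8 is joined to the methylene carbon C7. C7 is joined to C6, and C6 is double-bonded to the methylene end C2. I see no substituent on C6 or C2. The atoms that react run in a row: C5, C4, O8, C7, C6, C2.

Now I commit to the bonds. C5-C2 forms between the two ends of that row. O8-C7 breaks. C4-O8 rises to a double bond. C7-C6 rises to a double bond. C5-C4 drops to a single bond. C6-C2 drops to a single bond. Written out, the change is `FC(F)/[CH:5]=[CH:4]/[O:8][CH2:7][CH:6]=[CH2:2]>>FC(F)[C@H:5]([CH2:2][CH:6]=[CH2:7])[CH:4]=[O:8]`. The reacting atoms form a ring of six atoms at the transition state.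

Where is the fork? Both paths make and break the very same bonds. They go by the shape of that ring: one path is the chair, the other is the boat. The chair path ends at `[CH2:7]=[CH:6][CH2:2][C@H:5]([CH:4]=[O:8])C(F)F`. The boat path ends at `[CH2:7]=[CH:6][CH2:2][C@@H:5]([CH:4]=[O:8])C(F)F`. I read these two products as mirror images, but the hand drawn at C5 is arbitrary: the reactant is achiral, so each path gives both enantiomers.

What would one expect from the structures alone? The forecaster reasoned that the chair would stagger the six atoms. It expected the breaking and forming bonds to be eclipsed in the boat. It thought that the difluoromethyl group on C5 would make the boat worse. It judged that nothing on C6 or C2 would narrow the chair's advantage. The forecaster expected that the chair path would have the lower barrier, and it guessed a size for the gap as well.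

The level is ωB97M-V/def2-TZVP//B3LYP-D3(BJ)/def2-SVP in the gas phase and the energies are given in electronic energy, unless something else is named; a barrier is counted from the reactant at its lowest located minimum. The blind forecast that the chair path would have the lower barrier holds: the barrier in electronic energy above the reactant at its lowest located minimum at ωB97M-V/def2-TZVP//B3LYP-D3(BJ)/def2-SVP in the gas phase on the boat path, 37.8 kcal/mol, is higher than that on the chair path, 33.0 kcal/mol. As to the size of the gap, the blind forecast of 5.0 kcal/mol for the gap by which the chair path would lie below the other, both barriers taken in electronic energy above the reactant at its lowest located minimum at ωB97M-V/def2-TZVP//B3LYP-D3(BJ)/def2-SVP in the gas phase, came out 0.2 kcal/mol too large, which counts as a hit.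

I write down the outcome of the fork. The chair path is favoured over the boat path, of the paths computed, and the barrier in electronic energy above the reactant at its lowest located minimum at ωB97M-V/def2-TZVP//B3LYP-D3(BJ)/def2-SVP in the gas phase of the boat path lies 4.8 kcal/mol above that of the chair path. What about the end point of each path? The reaction energy in electronic energy between the separate, relaxed molecules of the two sides at ωB97M-V/def2-TZVP//B3LYP-D3(BJ)/def2-SVP in the gas phase on the chair path, -16.2 kcal/mol, and that on the boat path, -16.2 kcal/mol, are about the same.

Next I look inside the transition states. Bond orders are Wiberg bond orders in the IAO basis and charges are IAO charges, at B3LYP-D3(BJ)/def2-SVP. I ask where each one stands on its path. The transition state is central in both paths. I take the chair. O8-C7 stands at 53% of its change in bond order at the chair transition state, and O8-C7 is further along than C5-C2 at the chair transition state. Then the boat. O8-C7 stands at 59% of its change in bond order at the boat transition state, and at the boat transition state, O8-C7 is further along than C5-C2. Set side by side, the share of its change in bond order that O8-C7 has made at the boat transition state, 59%, is larger than that at the chair transition state, 53%. I go through the other bond and the atoms of the breaking and forming bonds: the two paths are about the same in the share of its change in bond order that C5-C2 has made, the charge on O8, the charge on C7 and the charge on C2, all at the transition state.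

I also check the carbon that carries the difluoromethyl group. The chair structure has C5 with a charge of -0.22 e at the chair transition state. The boat structure has C5 with a charge of -0.24 e at the boat transition state.

Last, I look at the barriers from the method that gave the geometries: the barrier in electronic energy above the reactant at its lowest located minimum at B3LYP-D3(BJ)/def2-SVP in the gas phase on the boat path, 30.5 kcal/mol, is higher than that on the chair path, 26.7 kcal/mol.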